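Bonds to make and break in `CCC[C@H:4](C(C)C)[C:7](=O)[CH:8]=[N+:1]=[N-:2]>>CCC[C@H:4](C(C)C)[CH:8]=[C:7]=O.[N:1]#[N:2]`: C4-C8 forms, while C4-C7 and C8-N1 break. The step drawn here, read from left to right, is a Wolff rearrangement. The left side is one molecule, a diazo ketone. C7 is its carbonyl carbon: it carries the oxygen and is bonded to both C4 and C8. C8 has one hydrogen and a double bond to N1, and N1 has a double bond to N2, with the formal plus charge on N1 and the formal minus charge on N2. C4 is a stereocentre with four different partners: a hydrogen, a propyl chain, an isopropyl group and C7. The right side is two molecules. One is dinitrogen, `[N:1]#[N:2]`, made up of N1 and N2, and N1-N2 is a triple bond there, with formal charges on neither atom. The other is a ketene, `CCC[C@@H:4]([CH:8]=[C:7]=O)C(C)C`. In the ketene, C8 has three partners: C4, its hydrogen and C7. C7-C8 rises to a double bond, and C7 has only C8 and the oxygen as partners, with a double bond to each.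

Only the level of the energy changes: the geometries are those of B3LYP-D3(BJ)/def2-SVP; the comparison is of electronic energies in the gas phase; by reaction energy is meant the difference between the separate, relaxed molecules of the two sides. At B3LYP-D3(BJ)/def2-SVP this step's reaction energy is -21.7 kcal/mol; at ωB97M-V/def2-TZVP it is -34.5 kcal/mol, a shift of -12.8 kcal/mol. Among the 110 steps counted for this class, shifts run from -12.1 kcal/mol to -10.9 kcal/mol in eight cases of ten, with a median of -11.2 kcal/mol; this step is among those counted and lies under that span. For a further step of this class, take 11.2 kcal/mol off its reaction energy at B3LYP-D3(BJ)/def2-SVP to estimate the one at ωB97M-V/def2-TZVP, give or take 0.9 kcal/mol (how far the span above reaches from its median); it is the shift's spread that the margin measures: how near either level comes to the true value is another matter. For this step the rule yields -21.7 kcal/mol less 11.2 kcal/mol, that is -32.9 kcal/mol; at ωB97M-V/def2-TZVP the calculation gives -34.5 kcal/mol, 1.6 kcal/mol away, outside the margin.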